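`C[C:7]1(C)[CH:3]=[CH:4][C:2](c2cccc([N+](=O)[O-])c2)=[CH:9][S:5]1`

Two methyl groups sit on C7, the saturated ring carbon, which is bonded to S5 on one side and to the alkene carbon C3 on the other, in the reaction `C[C:7]1(C)[CH:3]=[CH:4][C:2](c2cccc([N+](=O)[O-])c2)=[CH:9][S:5]1>>C[C:7](C)=[CH:3]/[CH:4]=[C:2](/c1cccc([N+](=O)[O-])c1)[CH:9]=[S:5]`. As drawn, from left to right, this step is a six-electron ring opening of a 2H-thiopyran, in which the bond from sulfur to the saturated ring carbon breaks, to an open-chain thiocarbonyl compound with a cis middle double bond. C3 and C4 each bear one hydrogen and are joined by a double bond. C4 is bonded to C2, which carries a phenyl ring with a nitro group meta to the point of attachment. C2 is double-bonded to C9, and C9 bears one hydrogen and closes the six-membered ring through its bond to S5. S5 has no substituent beyond its two ring neighbours, C7 and C9, and carries no formal charge. S5-C7 breaks and no new ring forms, so the ring opens to a chain. S5-C9 rises to a double bond, C7-C3 rises to a double bond, and C4-C2 rises to a double bond. C3-C4 drops to a single bond, and C2-C9 drops to a single bond. In the product `C[C:7](C)=[CH:3]/[CH:4]=[C:2](\[CH:9]=[S:5])c1cccc([N+](=O)[O-])c1`, S5 is a terminal thiocarbonyl sulfur bonded to C9 alone, and C7 is an alkene carbon at the other end of the chain, bearing its two methyl groups. C2, with its nitrophenyl ring, is now a carbon of the middle double bond. Electronic energies in the gas phase, barriers from the reactant at its lowest located minimum; both levels on geometries from B3LYP-D3(BJ)/def2-SVP. This step's barrier reads 23.8 kcal/mol at B3LYP-D3(BJ)/def2-SVP and 24.1 kcal/mol at B3LYP-D3(BJ)/def2-TZVP, a move by +0.3 kcal/mol. Of its class 290 steps are computed alike: for them that move has a median of +0.3 kcal/mol, and eight of ten lie between +0.1 kcal/mol and +0.7 kcal/mol: this step lies inside that span. The class's median move is small, +0.3 kcal/mol, so it is the allowance that counts; take the barrier at B3LYP-D3(BJ)/def2-SVP of a next step computed alike and add the median of its class; the barrier at B3LYP-D3(BJ)/def2-TZVP should lie within 0.4 kcal/mol of that: in eight of ten cases or more a counted step stayed within the allowance. With no median added, this step's two barriers, 23.8 kcal/mol and 24.1 kcal/mol, are 0.3 kcal/mol apart; after the median is added the sum, 24.1 kcal/mol, stands 0.0 kcal/mol away, within the allowance. This step belongs to the 290 steps counted. On the same geometries the more reliable ωB97M-V/def2-TZVP gives this step a barrier of 31.9 kcal/mol.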